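In `F[C:2](=[CH2:8])[CH:1]=[O:6].C1C[CH:3]=[CH:5]1>>F[C:2]1=[CH:1][O:6][C@@H:3]2CC[C@@H:5]2[CH2:8]1`, a fluorine sits on C2, between the methylene end C8 and the aldehyde carbon C1, and C3 and C5 each bear one hydrogen and one ring methylene group. As drawn, from left to right, this step is a hetero-Diels-Alder reaction of a heterodiene with an alkene. The heterodiene `[CH2:8]=[C:2](F)[CH:1]=[O:6]` is an open chain of C8, C2, C1 and O6 with double bonds at C8-C2 and C1-O6; the alkene `[CH:3]1=[CH:5]CC1` is cyclobutene, a four-membered ring with its double bond at C5-C3. The single product `F[C:2]1=[CH:1][O:6][C@@H:3]2CC[C@@H:5]2[CH2:8]1` is a bicycle: a six-membered ring of C2, C1, O6, C3, C5 and C8 shares the edge C5-C3 with a four-membered carbocycle. Two bonds are new: C8-C5 forms, and O6-C3 forms. C8-C2 drops to a single bond, C1-O6 drops to a single bond, C5-C3 drops to a single bond, and C2-C1 rises to a double bond. The energies are electronic, in the gas phase; each reaction energy is taken between the separate, relaxed molecules of the two sides; one set of geometries, optimised at B3LYP-D3(BJ)/def2-SVP, serves both levels. At B3LYP/def2-SVP this step's reaction energy is -28.5 kcal/mol; at B3LYP-D3(BJ)/def2-SVP it is -35.1 kcal/mol; the shift is -6.6 kcal/mol. Among the 174 steps counted for this class, the shift has its median at -6.8 kcal/mol; -8.8 kcal/mol to -5.6 kcal/mol holds eight of ten; among those counted, this step lies inside that span. With a further step of this class in hand, take 6.8 kcal/mol off the value at B3LYP/def2-SVP, and the result estimates that step's reaction energy at B3LYP-D3(BJ)/def2-SVP; 2.0 kcal/mol is the margin (how far that span reaches from its median); the margin is on the shift between the two levels alone, not on how accurate either level is. Applied to this step, the rule turns -28.5 kcal/mol into -35.3 kcal/mol (less 6.8 kcal/mol); the calculation at B3LYP-D3(BJ)/def2-SVP has -35.1 kcal/mol; the two values lie 0.2 kcal/mol apart, inside the margin.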